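The trifluoromethoxy member is drawn as `C/[CH:9]=[N+:6](/C)[O-:5].FC(F)(F)OC[C:7]#[CH:1]>>C[C@H:9]1[N:6](C)[O:5][CH:1]=[C:7]1COC(F)(F)F`, and the 3-furyl member as `C/[CH:9]=[N+:6](/C)[O-:5].c1cc(C[C:7]#[CH:1])co1>>C[C@H:9]1[N:6](C)[O:5][CH:1]=[C:7]1Cc1ccoc1`. Each of the two reactions drawn here, read from left to right, is a 1,3-dipolar cycloaddition of a nitrone to an alkyne.

What stays the same in both reactions is the nitrone and the reacting end of the alkyne. The nitrone carries a hydrogen and a methyl group on C9 and a methyl group on N6; N6 bears the formal positive charge and O5 the formal negative charge. Each alkyne is terminal, with C7 triple-bonded to C1, a hydrogen on C1 and a methylene carbon on C7. In both reactions two bonds form, C9-C7 and O5-C1. As drawn, no bond breaks: C9-N6 drops to a single bond and C7-C1 drops to a double bond. The one group that differs stands on the methylene carbon. In the trifluoromethoxy member it is the trifluoromethoxy group, joined through its oxygen; in the 3-furyl member it is a furan ring, joined through a ring carbon. The methylene carbon thus lies between the changed group and C7, a reacting atom. Each product is a five-membered ring of O5, N6, C9, C7 and C1 that carries no formal charges, with C7-C1 as its double bond and the methylene carbon and its group on C7.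

Every barrier below is an electronic energy at B3LYP-D3(BJ)/def2-SVP; which barrier is the lower is said only for gaps over 1.0 kcal/mol; the energies in both media rest on the geometries optimised in the gas phase; for either member a barrier is the height above the separated molecules. In the gas phase, the trifluoromethoxy member has a barrier of 4.9 kcal/mol and the 3-furyl member one of 9.1 kcal/mol: the trifluoromethoxy member has the lower barrier, by 4.2 kcal/mol. In a conductor-like polarizable continuum model of acetonitrile the calculation gives 10.1 kcal/mol for the trifluoromethoxy member and 13.6 kcal/mol for the 3-furyl member; between the two lies a gap of 3.5 kcal/mol, the trifluoromethoxy member being the lower. The trifluoromethoxy member's barrier moves by +5.2 kcal/mol from the gas phase to the conductor-like model of acetonitrile, the 3-furyl member's by +4.5 kcal/mol; taken as the 3-furyl member's barrier less the trifluoromethoxy member's, the gap is +4.2 kcal/mol in the gas phase and +3.5 kcal/mol in the conductor-like model of acetonitrile, a move of 0.7 kcal/mol. Among 334 counted pairs that 339 reactions of the class form, barriers move by 4.0 kcal/mol in the median, gaps by 0.4 kcal/mol, each taken without its sign; in eight of ten pairs the gap moves by 0.8 kcal/mol at most; of the 224 pairs whose gap is called in the gas phase, the order in the conductor-like model of acetonitrile is the same in 197, the reverse in 1 and too close to call in 26; this pair is one of those counted. If a further pair of this class is in question, the gap in the gas phase stands for the gap in the conductor-like model of acetonitrile, give or take 0.8 kcal/mol in eight cases of ten; a single barrier is another matter: its median move, 4.0 kcal/mol, is at least twice the gap's, 0.4 kcal/mol; the 0.8 kcal/mol comes from the spread of the gaps' moves and says nothing of the error of the continuum model. This pair's own move of the gap, 0.7 kcal/mol, lies within the 0.8 kcal/mol that covers eight cases of ten; and the order stands: the lower barrier is the trifluoromethoxy member's in the gas phase and in the conductor-like model of acetonitrile.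

How often such an estimate holds was counted on some computed cases of the class; for further cases it may hold less often.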